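The forecaster could see the structures and the bonds that change. It could see no number of the calculation.

The reaction as drawn is `C(c1cn(C(C)(C)C)c2c1cc(/[CH:7]=[N:5]/c1ccc(cc1)F)cn2)#N.[N:4]1([C@@H](CCC1)[C:8]([OH:6])=O)/[CH:1]=[CH:11]\C>>[N+:4]1(=[CH:1]/[C@@H:11]([C@@H:7]([NH:5]c2ccc(F)cc2)c2cnc3c(c2)c(cn3C(C)(C)C)C#N)C)/CCC[C@H]1[C:8](=O)[O-:6]`. The drawing shows an addition of a proline enamine to an imine.

Which bonds are marked? Two bonds form, C7-C11 and N5-H6, and one breaks, H6-O6. In the reactants C7 and N5 share a double bond, C1 and C11 share another, and H6 sits on O6. In the product C1-C11 drops to a single bond, C7-N5 becomes a single bond, and N4-C1 rises to a double bond. N4 bears a formal positive charge there and O6 a formal negative one.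

How high should the barrier be? The forecaster reasoned that the cyano-bearing ring system would make C7 more electrophilic. It expected protonation by the acid to add to that. The forecaster thought that the enamine would be a fairly electron-rich nucleophile. The forecaster argued that the gas phase would penalise the separation of charge. It expected the carboxylate to stay near the positive nitrogen and offset much of that cost. It reasoned from these points to a single figure for the barrier.

What should the saddle point look like? The forecaster pictured a cyclic arrangement for the attack of C11 on C7 and the transfer of H6 to N5. It expected a fairly advanced but long C7-C11 bond. The forecaster reasoned that the fluoroaryl group would lower the basicity of N5 a little, so the proton transfer should be incomplete at the saddle point. It also thought that negative charge would gather on N5 under attack. In the gas phase, it reasoned, H6 should therefore stay shared between O6 and N5.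

Now the calculation, and first the height. The origin of both geometries and energies is OrbMol v2 (a neural network potential). The zero is the complex of both partners, in gas-phase electronic energy. The computation yields a barrier that comes to 15.9 kcal/mol. The blind guess of 13.0 kcal/mol for the barrier lay 2.9 kcal/mol too low. The step as a whole comes with a reaction energy of -1.0 kcal/mol from start to end of the path. Only one starting arrangement and conformer of the partners was followed.

How long is the new carbon-carbon bond? The optimised structures show C7-C11 measuring 1.58 Å at the end of the path, beside C7-C11 at 2.28 Å at the saddle. The guess of 2.05 Å for C7-C11 ended up 0.23 Å too short.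

How far have the bonds around it changed? The bond orders are Wiberg's, by GFN2-xTB. The saddle point carries a bond order of 0.28 for C7-C11 in the transition structure, a bond order of 1.41 for C1-C11 and a bond order of 1.39 for N4-C1. Around N5 and O6 it has a bond order of 1.35 for C7-N5 and a bond order of 1.42 for O6-C8.

Where does H6 sit? On the oxygen side the structures have H6-O6 measuring 0.98 Å at the path's start, beside H6-O6 measuring 1.68 Å in the transition structure. The saddle point also carries a bond order of 0.07 for H6-O6 and a bond order of 0.82 for N5-H6. On the nitrogen side the structures have N5-H6 measuring 1.02 Å in the path's last minimum, beside N5-H6 measuring 1.04 Å at the saddle point. The guess of 1.30 Å for N5-H6 proved 0.26 Å too long. The potential stands in for ωB97M-V/def2-TZVPD. To agree with DFT on steps of this kind, the energy of the saddle point was lowered by three tenths of a kcal/mol. The electronic energies hold no zero-point energy, and a hydrogen moves in this step.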